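What the forecaster could see was the pair of structures, the bonds that change, the level and the medium; it could see no number of the calculation. The step in question is `CC(C)(N)[N:7]=[C:5]=O.C=[CH:9]C>>C=[C:9](C)[C:5](=O)[NH:7]C(C)(C)N`. Partner A is `C=[CH:9]C`, which bears H9 and C9, and partner B is `CC(C)(N)[N:7]=[C:5]=O`, which bears C5 and N7. C5 is the central carbon of the isocyanate group, bonded to N7 and to oxygen, and N7 also carries a carbon with two methyl groups and an amino group. C9 is the olefinic carbon that carries the methyl group and H9. In this step C5-C9 forms, N7-H9 forms and C9-H9 breaks.

The forecaster reasoned that a vinylic carbon-hydrogen bond would have to break here, and that such a bond would be strong and poorly polarized. It expected the hydrogen to reach nitrogen only with difficulty. The forecaster pictured a ring of four atoms, C9, H9, N7 and C5, and it expected poor orbital overlap for both the carbon-carbon bond and the hydrogen transfer. The forecaster judged that these difficulties would set the height of the barrier. It judged that the methyl group on C9 would give some electron release toward C5, and that the alkyl group on N7 would make that atom a decent proton acceptor. The forecaster thought that a strongly exothermic step would have an earlier transition state, but it reasoned that the four-center constraint would force simultaneous progress in all three bond changes. The forecaster concluded that the transition state would be central. The forecaster guessed a length for the forming carbon-carbon bond and one for the stretched carbon-hydrogen bond from the same picture.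

The energies come next. Unless something else is named, an energy here is an electronic energy at B3LYP-D3(BJ)/def2-SVP in the gas phase, and a barrier is counted from the separated molecules. On the optimised structures, the calculation gives a barrier of 61.4 kcal/mol in electronic energy above the separated molecules at M06-2X/def2-TZVP//B3LYP-D3(BJ)/def2-SVP in the gas phase. Beside that stands a barrier of 59.8 kcal/mol in electronic energy above the separated molecules at ωB97M-V/def2-TZVP//B3LYP-D3(BJ)/def2-SVP in the gas phase. The climb can also be divided between the two molecules and the contact between them. The 24.2 kcal/mol of electronic energy to distort partner A, the 36.9 kcal/mol of electronic energy to distort partner B and the electronic interaction energy of -5.0 kcal/mol between them add up to the barrier of 56.1 kcal/mol in electronic energy above the separated molecules at B3LYP-D3(BJ)/def2-SVP in the gas phase. The blind forecast of 48.0 kcal/mol for the barrier in electronic energy above the separated molecules at B3LYP-D3(BJ)/def2-SVP in the gas phase came out 8.1 kcal/mol too low.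

The next question is the geometry of the saddle point. The optimised path has C5-C9 measuring 1.51 Å at the product end of the path and C5-C9 measuring 1.76 Å at the transition state. The forecast of 2.05 Å for C5-C9 came out 0.29 Å too long. For the bond that breaks, the computed structures have C9-H9 measuring 1.10 Å at the reactant end of the path and C9-H9 measuring 1.26 Å at the transition state. The forecast of 1.36 Å for C9-H9 came out 0.10 Å too long, which counts as a hit. On the nitrogen side, the path shows N7-H9 measuring 1.01 Å at the product end of the path and N7-H9 measuring 1.51 Å at the transition state.

Lengths leave open how much bonding is present, and that is the remaining question. By bond order is meant the Wiberg bond order in the IAO basis, by charge the IAO charge. The saddle point carries a bond order of 0.57 for C5-C9 at the transition state, a bond order of 0.47 for C9-H9 and a bond order of 0.26 for N7-H9. Alongside these stands a bond order of 1.51 for N7-C5. At the transition state, N7-H9 is less advanced than C5-C9. C5-C9 stands at 59% of its change in bond order at the transition state, C9-H9 stands at 50% of its change in bond order, and N7-H9 stands at 29% of its change in bond order. On average the three forming and breaking bonds stand at 46% of their change in bond order, with a synchronicity of 0.81 at the transition state. The path has a single stage. The blind forecast that the transition state would be central holds: this is a central transition state.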